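`CC(=O)[N-:3]/[N+:5](C)=[N:9]/C(F)(F)F.Cl[C:4]#[CH:6]>>CC(=O)[N:3]1[N:5](C)[N:9](C(F)(F)F)[CH:6]=[C:4]1Cl`

`CC(=O)[N-:3]/[N+:5](C)=[N:9]/C(F)(F)F.CS[C:4]#[CH:6]>>CS[C:4]1=[CH:6][N:9](C(F)(F)F)[N:5](C)[N:3]1C(C)=O`

One class holds both reactions shown: taken from left to right as drawn, either one is a 1,3-dipolar cycloaddition of an azimine to an alkyne.

Both reactions start from the same azimine, a chain of N3, N5 and N9 in which N3 carries an acetyl group and a formal negative charge, N5 a methyl group and a formal positive charge, and N9 a trifluoromethyl group. On the left-hand side of each reaction this azimine stands beside a separate alkyne, with C4 and C6 joined by a triple bond and a hydrogen on C6. On the right-hand side of each stands one neutral molecule with a five-membered ring of N3, N5, N9, C6 and C4. The right-hand side has two bonds that the left-hand side lacks: N9-C6 and N3-C4 form. What is gone is multiple bonding: N9-N5 drops to a single bond, and C6-C4, drawn triple on the left-hand side, is drawn double on the right-hand side. The formal charges on N3 and N5 are gone as well. The one group that is changed is the substituent on C4: a chlorine atom in the chloro member, and a methylthio group, bound through sulfur, in the methylthio member. On each side that group stands directly on C4, an atom whose bonds change, and next to C6; on the right-hand side it is also next to N3, in the ring.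

Lower means more negative or less positive, and a lower member is named only where the two differ by more than 1.0 kcal/mol; neither the kind of energy nor the level changes: each number is an electronic reaction energy at B3LYP-D3(BJ)/def2-SVP; reactants and products keep their gas-phase structures, and the solvent model is applied to these in a single-point calculation; both reaction energies are defined alike: the difference between the separate, relaxed molecules of the two sides, with the left-hand side subtracted. The reaction energies in the gas phase are -65.5 kcal/mol (the chloro member) and -67.2 kcal/mol (the methylthio member); the methylthio member's reaction energy is the lower of the two, by 1.7 kcal/mol. In a conductor-like polarizable continuum model of toluene the reaction energy of the chloro member is -63.7 kcal/mol and that of the methylthio member -64.4 kcal/mol; the two differ by 0.7 kcal/mol: too close to call. The methylthio member's reaction energy less the chloro member's equals the energy of an exchange on paper, in which the methylthio member's reaction runs forwards and the chloro member's backwards. Between the gas phase and the conductor-like model of toluene the shifts in reaction energy are +1.8 kcal/mol for the chloro member, +2.8 kcal/mol for the methylthio member; with its sign, the difference is -1.7 kcal/mol before and -0.7 kcal/mol after the change, 1.0 kcal/mol apart. The count for this class covers 570 pairs built from 377 reactions: the median shift of a reaction energy is 3.7 kcal/mol in size, the median change of a difference 0.8 kcal/mol; eight in ten differences change by 1.7 kcal/mol or less; ranking is possible in the gas phase for 447 pairs: in the conductor-like model of toluene the ranking comes out the same in 423, opposite in none, too close to call in 24; that count includes this pair. Given a further pair from this class, estimate the difference in the conductor-like model of toluene by the one in the gas phase; eight times out of ten the two lie within 1.7 kcal/mol; in 423 of the 447 ranked pairs the lower member stays the same; for a single reaction energy the median shift is 3.7 kcal/mol, two times the difference's 0.8 kcal/mol or more; whether the continuum model is right in itself, these counts do not say. For this pair the rule is off by 1.0 kcal/mol, a miss within the 1.7 kcal/mol that covers eight pairs in ten; in the gas phase the lower reaction energy belongs to the methylthio member; in the conductor-like model of toluene the call is too close.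

How often such an estimate holds was counted on some computed cases of the class; for further cases it may hold less often.

On the same geometries the more reliable ωB97M-V/def2-TZVP gives gas-phase reaction energies of -64.3 kcal/mol for the chloro member and -65.1 kcal/mol for the methylthio member.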